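Notes to self on this one. The forecaster could see the structures, the bonds that change, the level and the medium, and it saw no number from the calculation. So start where it started, with the drawing: `Clc1cccc([C:8]([CH:9]=[C:10]=[O:4])=[O:6])c1.C[C:7]#[C:5]C>>C[c:7]1[o:6][c:8](-c2cccc(Cl)c2)[cH:9][c:10](=[O:4])[c:5]1C`. The step drawn here, read from left to right, is a [4+2] cycloaddition of an alpha-oxoketene with an alkyne to a 4H-pyran-4-one. Partner A is `[O:4]=[C:10]=[CH:9][C:8](=[O:6])c1cccc(Cl)c1`, which bears O4, O6, C8, C9 and C10, and partner B is `C[C:7]#[C:5]C`, which bears C5 and C7. C8 carries the meta-chlorophenyl ring and a carbonyl oxygen, O6. C10 is the ketene carbon, with O4 on it. C5 and C7 are the alkyne carbons, and each carries a methyl group. Two bonds form, O6-C7 and C10-C5. The product has a six-membered ring. In the product C8 keeps the chlorophenyl ring, C9 keeps its one hydrogen, and C10 keeps O4 as a carbonyl oxygen.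

From the structures one would expect the ketene carbon C10 to be the most electrophilic site. The forecaster reasoned that C5 should attack there and lead. It reasoned that O6 was a weaker nucleophile and that its bond to C7 should lag. The forecaster concluded that the carbon-carbon bond should be considerably shorter than the carbon-oxygen bond at the transition state. The forecaster argued that alkyne additions should cost more than alkene additions because the triple bond had to bend. It reasoned that the very reactive partner A and the strongly exothermic overall reaction should pull the other way. The forecaster judged that a balance of these two should fix the barrier. The exothermicity should pull the transition state earlier and the alkyne distortion should push it later. The forecaster concluded that it would sit in the middle of the path.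

On to the calculation. Ground rules for the energies: unless something else is named, an energy here is an electronic energy at ωB97M-V/def2-TZVP on geometries from B3LYP-D3(BJ)/def2-SVP in the gas phase, and a barrier is counted from the complex of the two partners. The saddle point has a single imaginary frequency of 312i cm-1. The optimised ends of the path give a reaction energy in electronic energy between the minima at the two ends of the path at ωB97M-V/def2-TZVP//B3LYP-D3(BJ)/def2-SVP in the gas phase that comes to -49.9 kcal/mol. How high is the climb? In the calculation, the barrier in electronic energy above the complex of the two partners in the gas phase, always with the saddle point and the minima on both sides as optimised at B3LYP-D3(BJ)/def2-SVP, comes to 20.6 kcal/mol at B3LYP-D3(BJ)/def2-SVP, 17.5 kcal/mol at B3LYP/6-31G(d), 23.2 kcal/mol at M06-2X/6-31G(d), 19.7 kcal/mol at PBE0-D3(BJ)/def2-TZVP and 26.0 kcal/mol at ωB97M-V/def2-TZVP. The blind forecast of 23.0 kcal/mol for the barrier in electronic energy above the complex of the two partners at ωB97M-V/def2-TZVP//B3LYP-D3(BJ)/def2-SVP in the gas phase came out 3.0 kcal/mol too low.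

What does it cost to bend the two partners into shape? The electronic distortion energy of partner A at B3LYP-D3(BJ)/def2-SVP in the gas phase, 25.3 kcal/mol, is larger than that of partner B, 12.6 kcal/mol. Against that stands an electronic interaction energy of -24.9 kcal/mol between the two distorted partners at the transition state at B3LYP-D3(BJ)/def2-SVP in the gas phase. Next the frontier orbitals, starting with the HOMO of partner B at -6.8 eV at B3LYP-D3(BJ)/def2-SVP and the LUMO of partner A at -2.1 eV at B3LYP-D3(BJ)/def2-SVP. The gap from the HOMO of partner A to the LUMO of partner B at B3LYP-D3(BJ)/def2-SVP, 8.6 eV, is larger than the gap from the HOMO of partner B to the LUMO of partner A at B3LYP-D3(BJ)/def2-SVP, 4.7 eV.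

Now the geometry of the saddle point. On the carbon-oxygen side the optimised structure has O6-C7 measuring 2.40 Å at the transition state. The forecast of 2.60 Å for O6-C7 came out 0.20 Å too long. The path then ends with O6-C7 measuring 1.37 Å at the product end of the path. Over at the ketene carbon there is C10-C5 measuring 1.87 Å at the transition state. The forecast of 2.12 Å for C10-C5 came out 0.25 Å too long. The path then closes with C10-C5 measuring 1.48 Å at the product end of the path.

Next, the electrons and the motion. The bond orders are of Wiberg's kind, in the IAO basis and the charges are IAO charges, at B3LYP-D3(BJ)/def2-SVP. Partner B has given up 0.32 e of charge at the transition state, and partner A has taken up 0.32 e of charge at the transition state. At one alkyne carbon the path starts with C7 with a charge of -0.06 e at the reactant end of the path and reaches C7 with a charge of 0.16 e at the transition state. At the other it starts with C5 with a charge of -0.07 e at the reactant end of the path and reaches C5 with a charge of -0.06 e at the transition state. Of the stretching of the two forming bonds in the imaginary mode, C10-C5 makes up 84%. Along the path the bonds change in one stage. As for the sequence, along the path C10-C5 changes before O6-C7.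

Inside partner A the saddle point has O6-C8 with a bond order of 1.60 at the transition state, C8-C9 with a bond order of 1.22 and C9-C10 with a bond order of 1.41. Partner B there has C7-C5 with a bond order of 2.30. How far have the two new bonds come? The same structure has O6-C7 with a bond order of 0.10 and C10-C5 with a bond order of 0.48. O6-C7 has covered 10% of the way to its product bond order, and C10-C5 has covered 46% of the way to its product bond order. On average the two forming bonds stand at 28% of their change in bond order. The blind forecast that the transition state would be central does not hold: this is an early transition state.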